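`N#C[C:8]#[N+:4][O-:5].CO/[CH:9]=[CH:2]/C=O`

Before any number is trusted, it has to be clear which atoms take part. The reacting atoms form a ring of five: C8, N4 and O5 from `N#C[C:8]#[N+:4][O-:5]`, and C9 and C2 from `CO/[CH:9]=[CH:2]/C=O`. The three atoms of one partner are joined in a row, with a formal positive charge on N4 and a formal negative charge on O5, and C8 also carries a cyano group. In the other partner C9 bears the methoxy group and C2 bears the aldehyde group, and a double bond joins them.

What must happen to reach `CO[C@H:9]1[C:8](C#N)=[N:4][O:5][C@@H:2]1C=O`? C8-C9 forms and O5-C2 forms, which closes the ring. C8-N4 drops to a double bond, and C9-C2 drops to a single bond. That can be read from the drawings. The drawings are silent on several things. How high is the climb? Where on the path does the top lie? How long are the two new bonds there, and how long are they at the product end? Is there any stop on the way?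

Two conventions have to be fixed, or the numbers mean nothing. On the energies: barriers are counted from the complex of the two partners; unless something else is named they are given in electronic energy, in the gas phase, at B3LYP-D3(BJ)/def2-SVP. On the bonds: by bond order is meant the Wiberg bond order in the IAO basis, by charge the IAO charge.

The question of a stop comes up at once, and the calculation settles it: the path has a single stage. With that known, there is one top to look for, and the things to look at there are the two gaps, from C8 to C9 and from O5 to C2. In the computed path, 33% into the stretch of the path in which the bonds change, the electronic energy at B3LYP-D3(BJ)/def2-SVP in the gas phase stands at 20.0 kcal/mol above the complex of the two partners; C8-C9 is 2.14 Å long (bond order 0.34), O5-C2 is 2.31 Å long (0.22). Is this point the saddle itself? It is: the transition state lies at 33% of the stretch of the path in which the bonds change. How is such a place to be named? Here, judged by how far the bond changes have come, the transition state is early.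

A sceptic then asks whether each new bond can be followed on its own. For the carbon-carbon bond, C8-C9 reaches half of its change at 42% of the stretch of the path in which the bonds change. For the oxygen-carbon bond, O5-C2 reaches half of its change at 57% of that stretch.

How much does the height depend on the method? The path's own top corresponds to a barrier of 20.0 kcal/mol in electronic energy above the complex of the two partners at B3LYP-D3(BJ)/def2-SVP in the gas phase. A second method on the same geometries returns a barrier of 21.8 kcal/mol in electronic energy above the complex of the two partners at ωB97M-V/def2-TZVP//B3LYP-D3(BJ)/def2-SVP in the gas phase.

What remains is the product end, where the same two distances and the energy are to be read again. Close to the end of the path, 99% into the stretch of the path in which the bonds change, the electronic energy at B3LYP-D3(BJ)/def2-SVP in the gas phase stands at 16.3 kcal/mol below the complex of the two partners; C8-C9 is 1.55 Å long (bond order 0.93), O5-C2 is 1.59 Å long (0.83).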